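What sits on the atoms that take part in this step? In `O=[C:6]1[CH2:9][C@@H:8](c2ccccc2Cl)[O:7]1`, C8 carries one hydrogen and an aryl group: a benzene ring with a chlorine on the carbon ortho to the point of attachment. C8 is the one stereocentre as drawn. C9, its neighbour, is a methylene group with two hydrogens. C6 carries a carbonyl oxygen outside the ring. O7 carries no group of its own and is bonded to C6 and C8.

How are these atoms linked? C6, C9, C8 and O7 make up a four-membered ring, joined through C9-C6, C9-C8, C8-O7 and O7-C6.

What reaction does the drawing show? It is `O=[C:6]1[CH2:9][C@@H:8](c2ccccc2Cl)[O:7]1>>O=[C:6]=[CH2:9].Clc1ccccc1[CH:8]=[O:7]`.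

As drawn, from left to right, this step is a [2+2] cycloreversion of a beta-lactone to a ketene and a carbonyl compound.

Which bonds change? Two bonds break, C9-C8 and O7-C6, and the four-membered ring is lost. These two breaks lie opposite each other in the ring, which leaves C6 and C9 in one fragment and C8 and O7 in the other. C9-C6 rises to a double bond. C8-O7 rises to a double bond.

What does each reacting atom bear in the products? In `[CH2:9]=[C:6]=O`, C6 holds its carbonyl oxygen and C9 holds its two hydrogens, with a chain of two cumulated double bonds running from the methylene end to the oxygen. In `[O:7]=[CH:8]c1ccccc1Cl`, C8 is an aldehyde carbon that holds its hydrogen and the chlorine-bearing aryl group, and the stereocentre is gone.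

Electronic energies in the gas phase, barriers from the reactant at its lowest located minimum; both levels on geometries from B3LYP-D3(BJ)/def2-SVP.

From M06-2X/def2-TZVP to ωB97M-V/def2-TZVP this step's barrier goes from 54.6 kcal/mol to 55.4 kcal/mol: by +0.8 kcal/mol.

In its class, 164 steps computed alike, the same change comes to +0.7 kcal/mol in the median and to between +0.1 kcal/mol and +1.6 kcal/mol in eight of ten: this step lies inside that span.

A next step of this class computed alike: its barrier at M06-2X/def2-TZVP plus the class's median, give or take 0.9 kcal/mol, is what to expect at ωB97M-V/def2-TZVP: it held in eight of ten or more of these steps.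

For this step the sum is 55.3 kcal/mol and the barrier at ωB97M-V/def2-TZVP 55.4 kcal/mol: 0.1 kcal/mol apart, within the allowance; with nothing added the two barriers lie 0.8 kcal/mol apart; this step is one of the 164 steps counted.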